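Start at the reactant end of the path, where both molecules are still as drawn: the silyl azide `C[Si](C)(C)N=[N+]=[N-]` and the alkyne `C#Cc1cc(F)cc(F)c1`. The labelled step on the page is `C[Si](C)(C)[N:2]=[N+:8]=[N-:9].Fc1cc(F)cc([C:6]#[CH:1])c1>>C[Si](C)(C)[n:2]1[n:8][n:9][c:6](-c2cc(F)cc(F)c2)[cH:1]1`. The step drawn here, read from left to right, is a 1,3-dipolar cycloaddition of an azide to an alkyne.

Take the azide. It is a chain of three nitrogens. N2 carries the trimethylsilyl group, N8 stands in the middle with the formal plus charge, and N9 is the free end with the formal minus charge. In the alkyne, C1 carries the hydrogen, C6 carries the difluorophenyl ring, and C1-C6 is drawn as a triple bond.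

Now compare the two sides of the drawing. Two bonds form, N2-C1 and N9-C6. Each end of the nitrogen chain is joined to one alkyne carbon, so a ring closes. That ring in the drawn product has five atoms: three nitrogens and two carbons. N2 keeps its silyl group and has C1 as a new neighbour. C6 keeps its aryl ring and has N9 as a new neighbour. N8 stays bonded to both N2 and N9, and C1 stays bonded to C6. C1 keeps its hydrogen, so no atom leaves, and the product holds every atom of the two molecules. As drawn, it carries no formal charges.

The drawing leaves open how high the path climbs and where its top lies. The setting, unless another is named: electronic energy, B3LYP-D3(BJ)/def2-SVP, the gas phase, with a barrier measured from the complex of the two partners. The charges are IAO charges and the bond orders are of Wiberg's kind, in the IAO basis.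

The pairs to look at on the climb are N2 with C1 and N9 with C6. Once 25% of the stretch of the path in which the bonds change lies behind, the electronic energy at B3LYP-D3(BJ)/def2-SVP in the gas phase has come to 23.0 kcal/mol above the complex of the two partners; N2-C1 measures 2.18 Å (bond order 0.25), N9-C6 measures 2.31 Å (0.21).

Where does the transition state lie? The transition state lies at 32% of the stretch of the path in which the bonds change. How high is the barrier there? The calculation finds a 23.5 kcal/mol barrier at B3LYP-D3(BJ)/def2-SVP in the gas phase, in electronic energy, above the complex of the two partners, and beside it stands a 26.6 kcal/mol barrier at ωB97M-V/def2-TZVP//B3LYP-D3(BJ)/def2-SVP in the gas phase, in electronic energy, above the complex of the two partners. How far have the bond changes come at that point? Judged by how far the bond changes have come at the transition state, 23% on average (under 40% early, over 60% late), the transition state is early; the per cent of the stretch says where it lies on the way, which is another measure. The path has a single stage.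

Stay with N2-C1 and N9-C6 on the far side of the top: how long are they there, and what are their bond orders? Once 96% of the stretch of the path in which the bonds change lies behind, the electronic energy at B3LYP-D3(BJ)/def2-SVP in the gas phase has come to 40.0 kcal/mol below the complex of the two partners; N2-C1 measures 1.45 Å (bond order 1.19), N9-C6 measures 1.50 Å (1.17). From the point at 96% of that stretch the energy has 22.4 kcal/mol yet to fall to the minimum at the product end of the path. The calculation gives a -62.4 kcal/mol reaction energy at B3LYP-D3(BJ)/def2-SVP in the gas phase, in electronic energy, between the minima at the two ends of the path.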